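In `O=[N+]([O-])c1cccc([N:6]=[N+:1]=[N-:2])c1.FC(F)C[C:8]#[CH:3]>>O=[N+]([O-])c1cccc(-[n:6]2[n:1][n:2][cH:3][c:8]2CC(F)F)c1`, N6 of the azide is bonded to a benzene ring, and a nitro group stands meta to it on that ring. The azide chain runs N6, N1, N2, with a formal positive charge on N1 and a formal negative charge on N2. In the other partner, the triple bond joins C8 and C3. C3 is the terminal carbon and bears a hydrogen. C8 bears a methylene group, and the next carbon along that chain holds two fluorine atoms and a hydrogen. As drawn, from left to right, this step is a 1,3-dipolar cycloaddition of an azide to an alkyne. Two bonds form, N6-C8 and N2-C3. The product holds a five-membered ring of three nitrogens and two carbons. In that ring, N6 with its benzene ring and C8 with its fluorinated side chain are direct neighbours, and C3 keeps its hydrogen. The nitro group and both fluorine atoms stand in the product just as they stand in the reactants.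

The saddle point of this step and the minima on both sides were optimised at B3LYP-D3(BJ)/def2-SVP. The two further levels, B3LYP-D3(BJ)/def2-TZVP and then ωB97M-V/def2-TZVP, are single points on those geometries. What does each further level do to the barrier, set against the geometry's own level? How high does the barrier stand at each of the three? Throughout, unless the sentence names something else, read every energy as electronic energy at B3LYP-D3(BJ)/def2-SVP in the gas phase and every barrier as measured from the separated molecules.

Take the shifts in that order. With B3LYP-D3(BJ)/def2-SVP as the reference, B3LYP-D3(BJ)/def2-TZVP//B3LYP-D3(BJ)/def2-SVP gives a barrier, counted from the separated molecules, that is 4.5 kcal/mol higher, in electronic energy in the gas phase. The same reference serves for the remaining level. With B3LYP-D3(BJ)/def2-SVP as the reference, ωB97M-V/def2-TZVP//B3LYP-D3(BJ)/def2-SVP gives a barrier, counted from the separated molecules, that is 6.8 kcal/mol higher, in electronic energy in the gas phase.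

Now the barriers themselves, in the same order of levels, beginning with the level of the geometry. The calculation assigns the step a 13.0 kcal/mol barrier above the separated molecules, in electronic energy at B3LYP-D3(BJ)/def2-SVP in the gas phase. Next stands a 17.5 kcal/mol barrier above the separated molecules, in electronic energy at B3LYP-D3(BJ)/def2-TZVP//B3LYP-D3(BJ)/def2-SVP in the gas phase. The third entry is a 19.8 kcal/mol barrier above the separated molecules, in electronic energy at ωB97M-V/def2-TZVP//B3LYP-D3(BJ)/def2-SVP in the gas phase.

What separates the two ends of the step, the reactants and the product with its new ring? The step as drawn carries a reaction energy of -70.8 kcal/mol between the separate, relaxed molecules of the two sides, in electronic energy at B3LYP-D3(BJ)/def2-SVP in the gas phase. Next in the order comes a reaction energy of -62.2 kcal/mol between the separate, relaxed molecules of the two sides, in electronic energy at B3LYP-D3(BJ)/def2-TZVP//B3LYP-D3(BJ)/def2-SVP in the gas phase. The third entry is a reaction energy of -70.3 kcal/mol between the separate, relaxed molecules of the two sides, in electronic energy at ωB97M-V/def2-TZVP//B3LYP-D3(BJ)/def2-SVP in the gas phase.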